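Which bonds have to be made and broken to get across `CCC[CH2:3][C:5]Cl>>CCC/[CH:3]=[CH:5]/Cl`? The step drawn here, read from left to right, is a 1,2-shift of hydrogen in a singlet carbene. H3-C5 is the bond that forms, H3-C3 is the bond that breaks, and C3-C5 rises to a double bond.

What are you looking at on the left? `CCC[CH2:3][C:5]Cl` is a straight chain of five carbons that ends in a carbene centre. That end carbon, C5, carries two substituents as drawn: a chlorine atom and C3. It bears no hydrogen at all. Its neighbour C3 is a methylene carbon: it carries C5, the hydrogen H3, another hydrogen that has no label, and the propyl group that makes up the rest of the chain.

Which atom moves, and where does it go? H3 is the one that moves. It starts on C3 and ends on C5, so you are watching a hydrogen pass between two carbons that are directly bonded to each other. The chlorine stays on C5 and the propyl group stays on C3, and neither of them appears in the list of bonds that change. Nothing enters or leaves, so one molecule on the left gives one molecule on the right.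

What is new on the right? `CCC/[CH:3]=[CH:5]/Cl` is an alkene with its double bond, C3-C5, at the end of the chain, drawn trans across that bond. C5 now bears the chlorine and the former H3, and C3 bears the propyl group and the unnamed hydrogen.

Counted from the reactant at its lowest located minimum: electronic energies, gas phase, geometries from B3LYP-D3(BJ)/def2-SVP throughout. The barrier of this step: 9.8 kcal/mol at B3LYP-D3(BJ)/def2-SVP; 9.4 kcal/mol at B3LYP-D3(BJ)/def2-TZVP; the move, -0.4 kcal/mol. That move has a median of +1.0 kcal/mol in its class (117 steps computed alike) and runs from +0.3 kcal/mol to +1.8 kcal/mol in eight of ten: this step lies under the lower end of that span. The barrier at B3LYP-D3(BJ)/def2-SVP with the class's median added came within 0.8 kcal/mol of the barrier at B3LYP-D3(BJ)/def2-TZVP in eight of ten or more of these steps: allow for as much on a next step of the class. On this step itself 9.8 kcal/mol with the median added gives 10.8 kcal/mol, 1.4 kcal/mol from the 9.4 kcal/mol at B3LYP-D3(BJ)/def2-TZVP: outside that allowance; without the median added the miss is 0.4 kcal/mol; this step is itself among the 117 steps counted.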